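Bonds to track in `CCOC[C@@:5]1([Cl:1])[N:8]=[N:2]1>>CCOC[C:5][Cl:1].[N:8]#[N:2]`: C5-N8 and C5-N2 break, N8-N2 goes from a double to a triple bond, and no bond forms between atoms that start apart.

The step drawn here, read from left to right, is a loss of dinitrogen from a diazirine to a carbene.

Now atom by atom, so that I can rebuild this from the drawing alone. The diazirine `CCOC[C:5]1([Cl:1])[N:8]=[N:2]1` has a ring of three atoms: C5, N8 and N2. C5 is joined to N8 and to N2 by single bonds, and N8 and N2 are joined to each other by a double bond. Neither nitrogen carries anything outside the ring. C5 alone bears substituents, and it bears two: Cl1 and a methylene group. That methylene group is bonded to the oxygen of an ethoxy group, so the chain on C5 is an ethoxymethyl group, with the oxygen one carbon away from C5 and the ethyl end beyond the oxygen. Every atom in the drawing has a formal charge of zero.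

Product side: one molecule goes in and two come out. The carbene `CCOC[C:5][Cl:1]` keeps C5 with two neighbours, Cl1 and the methylene carbon of the same ethoxymethyl group. The dinitrogen `[N:8]#[N:2]` holds N8 and N2, with nothing else attached to either atom. N8-N2 rises to a triple bond. C5-Cl1 is drawn as a single bond on both sides. The two breaking bonds share C5, so one carbon gives up both of its nitrogens, and those two nitrogens leave as one unit, still bonded to each other. The ring is gone on the product side. No bond of the ethoxymethyl chain is among those that change, and the ethyl end and the oxygen are drawn the same way on both sides.

Counted from the minimum at the reactant end of the path, the energies are electronic, at B3LYP-D3(BJ)/def2-SVP in the gas phase; how far a bond has come is measured by the share made of its change in Wiberg bond order from end to end of the path.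

This step's barrier is 33.0 kcal/mol and its reaction energy +10.5 kcal/mol.

At the saddle point C5-N8 measures 1.77 Å (bond order 0.63) and C5-N2 measures 2.07 Å (bond order 0.50).

42%: so far, on the mean, the two breaking bonds have come at the saddle point; over 54 steps of the class, computed alike, the median is 37%, and the middle eight tenths run from 31% to 42%: this step lies at the upper edge of that span, within a point of its end.

These steps split at their median reaction energy, +2.2 kcal/mol: the half with the lower reaction energies has its saddle points at a median of 35%, the other half at 41%: in this class the bonds have come less far at the saddle points of the steps with the lower reaction energies; this step is of the half with the higher reaction energies.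

Three classes, computed alike and ordered by their median reaction energies, each with that median and, behind it, the median of how far the bonds have come at its saddle points: a 1,3-dipolar cycloaddition of a nitrile imine to a carbonyl group, 54 steps: -42.9 kcal/mol, 26%; a transfer of two hydrogens from an amine borane to an imine, 54 steps: -19.8 kcal/mol, 38%; this step's class, 54 steps: +2.2 kcal/mol, 37%.

In this step's class the bonds have come within 6 points of the class's median in eight of ten or more of the steps: so much to allow for on a next step of the class; less far the lower that next step's reaction energy. At the more reliable ωB97M-V/def2-TZVP the median reaction energy for this step's class would be about -3 kcal/mol in place of +2.2 kcal/mol, so over half of the steps counted for it are downhill, not uphill.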